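Question: which bonds change in the step `O=[C:3]=[CH:1]C(F)(F)F.CC(C)[CH:6]=[O:9]>>CC(C)[C@H:6]1[C@H:1](C(F)(F)F)[C:3](=O)[O:9]1`, and how high is its barrier?

The ketene `O=[C:3]=[CH:1]C(F)(F)F` has a trifluoromethyl group and one hydrogen on C1. C1 is doubly bonded to C3, and C3 carries no hydrogen: its other double bond goes to the terminal oxygen. The aldehyde `CC(C)[CH:6]=[O:9]` has an isopropyl group and one hydrogen on C6, and C6 is doubly bonded to O9. No atom in either partner bears a formal charge. Each partner thus brings one double bond to the step: C1-C3 on one side, C6-O9 on the other.

The product `CC(C)[C@@H:6]1[O:9][C:3](=O)[C@H:1]1C(F)(F)F` is a four-membered lactone, with one oxygen and three carbons in the ring, and one of those carbons carries a doubly bonded oxygen. It holds every atom of both partners, and no hydrogen has moved. Reading across the arrow, the aldehyde carbon joins the ketene carbon that bears the trifluoromethyl group, and the aldehyde oxygen joins the ketene carbon that bears the terminal oxygen. C1-C6 forms and C3-O9 forms. C1-C3 drops to a single bond, and C6-O9 drops to a single bond. These four bonds make up the ring. The ring oxygen O9 comes from the aldehyde, and the carbonyl oxygen outside the ring comes from the ketene, where it stays doubly bonded to C3 on both sides of the arrow. C1 ends with bonds to hydrogen, the trifluoromethyl group, C3 and C6, and C6 ends with bonds to hydrogen, the isopropyl group, C1 and O9. Both are stereocentres in the drawn product.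

No structure was relaxed in a solvent: each number there rests on single points at the gas-phase geometries and is set against the gas phase; energies are electronic, at B3LYP-D3(BJ)/def2-SVP, the barrier counted from the complex of the two partners; 0.5 kcal/mol or less counts as about the same. The calculation assigns this step a barrier of 26.3 kcal/mol in the gas phase. The conductor-like model lowers the barrier by 3.4 kcal/mol in acetonitrile and lowers it by 1.8 kcal/mol in toluene. SMD lowers the barrier by 4.3 kcal/mol in acetonitrile and lowers it by 2.0 kcal/mol in toluene. For acetonitrile SMD leaves the barrier 0.9 kcal/mol below the conductor-like model's, the larger of the two gaps between the models. Charges are IAO charges. The labelled atoms are C1 and C3, the two carbons of the ketene unit, with C6, the aldehyde carbon, and O9, the aldehyde oxygen; at them C1-C6 and C3-O9 form, and C1-C3 and C6-O9 each drop to a single bond. At the transition state the labelled atoms bear about as much charge, signs aside, as at the reactant end of the path. In every 100 steps computed alike whose labelled atoms bear about as much charge, signs aside, at the transition state, acetonitrile in the conductor-like model lowers the barrier in 48, raises it in 17 and leaves it about the same in 35: this step belongs to the 48 with the lower barrier; in SMD acetonitrile lowers this step's barrier.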